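`FC(F)(F)[C:9]1=[CH:5][C@@H:2](F)[O:7]1>>FC(F)(F)[C:9](/[CH:5]=[CH:2]/F)=[O:7]`

`CC[C@H:2]1[CH:5]=[C:9](C(F)(F)F)[O:7]1>>CC/[CH:2]=[CH:5]/[C:9](C(F)(F)F)=[O:7]`

One class holds both reactions shown: taken from left to right as drawn, either one is a four-electron ring opening of a 2H-oxete.

The single change between the two structures is the group on C2: a fluorine atom in the fluoro member, an ethyl group in the ethyl member. The left-hand side of each reaction is a four-membered ring of C2, C5, C9 and O7, with a double bond between C5 and C9 and a trifluoromethyl group on C9; C2 is a stereocentre that bears one hydrogen atom beside the varied group. The right-hand side of each is an open-chain ketone: C9 is the carbonyl carbon, and the chain runs from C9 through C5 to C2, with the double bond between C5 and C2 drawn trans. In both members O7-C2 breaks, and the ring is open. C9-C5 drops to a single bond. O7-C9 rises to a double bond, and C5-C2 rises to a double bond; these are the bonds that the right-hand side has and the left-hand side has not. The varied group stands directly on an atom whose bonds change, on both sides: on the left-hand side on C2, the ring carbon joined to O7; on the right-hand side on C2, the end of the chain, at the double bond to C5.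

Neither the kind of energy nor the level changes: each number is an electronic reaction energy at B3LYP-D3(BJ)/def2-SVP; both reaction energies are defined alike: the difference between the reactant and the product, each at its lowest located minimum, with the left-hand side subtracted; in the solvent model no structure is relaxed again: reactants and products stand as optimised in the gas phase; lower means further towards the negative; at 1.0 kcal/mol or less apart, two reaction energies are too close to call.

The reaction energies in the gas phase are -27.3 kcal/mol (the fluoro member) and -27.9 kcal/mol (the ethyl member): a difference of 0.6 kcal/mol, too close to call.

In a conductor-like polarizable continuum model of acetonitrile the fluoro member shows a reaction energy of -27.7 kcal/mol, the ethyl member one of -29.0 kcal/mol, so that the ethyl member lies 1.3 kcal/mol lower.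

The difference, the ethyl member's reaction energy less the fluoro member's, is what a formal exchange would cost or give: the ethyl member's reaction forwards together with the fluoro member's backwards.

The step from the gas phase to the conductor-like model of acetonitrile changes the reaction energy of the fluoro member by -0.4 kcal/mol and that of the ethyl member by -1.1 kcal/mol; the difference was -0.6 kcal/mol and becomes -1.3 kcal/mol: a change of 0.7 kcal/mol.

In this class, where 368 pairs of 264 reactions are counted, by size, reaction energies shift by 1.0 kcal/mol in the median and differences change by 0.6 kcal/mol; eight in ten differences change by no more than 1.1 kcal/mol; for the 303 pairs that can be ranked in the gas phase, the ranking in the conductor-like model of acetonitrile is the same in 289, reversed in none and too close to call in 14; this pair was itself counted.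

In the case of one more pair from this class, carry the difference in the gas phase over unchanged; eight times out of ten the difference in the conductor-like model of acetonitrile lies within 1.1 kcal/mol of that; of the 303 ranked pairs the ranking survives in 289; for a single reaction energy the median shift is 1.0 kcal/mol, above the difference's 0.6 kcal/mol yet under two times that; whether the continuum model is right in itself, these counts do not say.

For this pair the rule is off by 0.7 kcal/mol, a miss within the 1.1 kcal/mol that covers eight pairs in ten; and a ranking is possible in the conductor-like model of acetonitrile (the ethyl member lower) but not in the gas phase.

How often such an estimate holds was counted on some computed cases of the class; for further cases it may hold less often.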